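Which groups sit at the reacting atoms of `COC[C@H:6]1[CH:2]=[CH:1][CH2:9][N:5]=[N:4]1>>COC/[CH:6]=[CH:2]/[CH:1]=[CH2:9].[N:5]#[N:4]`? C6 carries a methoxymethyl group and one hydrogen, and it is a stereocentre; C9 carries two hydrogens; N4 and N5 carry only each other and their ring carbons. As drawn, from left to right, this step is a retro-Diels-Alder loss of dinitrogen from a 3,6-dihydropyridazine to a diene.

What is each molecule? The reactant `COC[C@H:6]1[CH:2]=[CH:1][CH2:9][N:5]=[N:4]1` is a six-membered ring of C6, C2, C1, C9, N5 and N4, with one double bond between C2 and C1 and another between N5 and N4. The diene `[CH2:9]=[CH:1]/[CH:2]=[CH:6]/COC` is an open chain running from C6, which bears the methoxymethyl group, to the methylene end C9. The other product, `N#N`, is dinitrogen.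

Which bonds are gone, and which are new? C6-N4 breaks and C9-N5 breaks, so the ring opens. C6-C2 rises to a double bond, drawn trans, and C6 is a stereocentre no longer. C1-C9 rises to a double bond, and C2-C1 drops to a single bond. N5-N4 rises to a triple bond.

Each reaction energy is taken between the separate, relaxed molecules of the two sides; all energies are electronic energies in the gas phase; only the level of the energy changes: the geometries are those of B3LYP-D3(BJ)/def2-SVP.

At B3LYP/def2-SVP this step's reaction energy is -37.6 kcal/mol; at B3LYP-D3(BJ)/def2-SVP it is -31.6 kcal/mol, a shift of +6.0 kcal/mol.

Within the class, over 345 counted steps, the shift has its median at +3.9 kcal/mol; +3.3 kcal/mol to +5.6 kcal/mol holds eight of ten; this step is among those counted and lies over that span.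

With a further step of this class in hand, its reaction energy at B3LYP/def2-SVP plus 3.9 kcal/mol stands for the one at B3LYP-D3(BJ)/def2-SVP; the margin is 1.7 kcal/mol, that span's farthest reach from its median; what the margin covers is the shift's spread among the counted steps, not the error of either level.

For this step the rule yields -37.6 kcal/mol plus 3.9 kcal/mol, that is -33.7 kcal/mol; the value computed at B3LYP-D3(BJ)/def2-SVP is -31.6 kcal/mol; the difference, 2.1 kcal/mol, is outside the margin.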